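In `CC(=O)[N-:9]/[N+:7](C)=[N:2]/C.COC[CH:5]=[CH2:8]>>COC[C@H:5]1[N:2](C)[N:7](C)[N:9](C(C)=O)[CH2:8]1`, the bonds to be made are N2-C5 and N9-C8, N2-N7 drops to a single bond, and C5-C8 drops to a single bond.

As drawn, from left to right, this step is a 1,3-dipolar cycloaddition of an azimine to an alkene.

What are the two molecules on the left? The azimine is `C/[N:2]=[N+:7](\C)[N-:9]C(C)=O`, a chain of three nitrogens. N9, at one end, bears the formal negative charge and an acetyl group. N7, in the middle, bears the formal positive charge and a methyl group. N2, at the other end, bears a second methyl group. The alkene is `[CH2:8]=[CH:5]COC`, with a methoxymethyl group on C5 and a methylene end at C8.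

Which ends meet? The nitrogen with the methyl group, N2, meets the carbon with the methoxymethyl group, C5. The nitrogen with the acetyl group, N9, meets the methylene end, C8.

What stands on the right? The product is `COC[C@@H:5]1[CH2:8][N:9](C(C)=O)[N:7](C)[N:2]1C`, a saturated ring of five atoms, three nitrogens in a row and two carbons, with no formal charge on any atom. C5 carries one hydrogen and is drawn with a defined configuration.

Both levels are run on one set of geometries, from B3LYP-D3(BJ)/def2-SVP; electronic energies in the gas phase are used throughout; reaction energies are differences between the separate, relaxed molecules of the two sides.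

At M06-2X/def2-TZVP this step's reaction energy is -47.7 kcal/mol; at ωB97M-V/def2-TZVP it is -49.3 kcal/mol: the reaction energy shifts by -1.6 kcal/mol.

Among the 232 steps counted for this class, the shift has a median of -2.1 kcal/mol, eight of ten from -2.6 kcal/mol to -1.2 kcal/mol; among those counted, this step lies inside that span.

On a further step of the class, its reaction energy at M06-2X/def2-TZVP less 2.1 kcal/mol stands for the one at ωB97M-V/def2-TZVP, give or take 0.9 kcal/mol (how far that span reaches from its median); such a margin covers the move from one level to the other and says nothing of the error left at the second.

This step by the rule: -47.7 kcal/mol less 2.1 kcal/mol comes to -49.8 kcal/mol; at ωB97M-V/def2-TZVP the calculation gives -49.3 kcal/mol; the two values lie 0.5 kcal/mol apart, inside the margin.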